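What can be read off the drawing, and nothing beyond it, comes at the start. The step is drawn as `c1coc(-c2cc[c:2]([N+:5]#[C-:8])cc2)c1>>c1coc(-c2cc[c:2]([C:8]#[N:5])cc2)c1`. The drawing holds two rings: a six-membered carbon ring and a five-membered furan ring with one oxygen, and a single bond links them. On the left, C2 is the ring carbon opposite the carbon that bears the furan, and C2 carries N5. N5 is drawn with a plus sign and is triply bonded to the terminal atom C8, drawn with a minus sign. On the right, the same ring carbon carries C8, and N5 stands at the terminal place, with both signs gone. The ring neighbours of C2 are plain carbons bearing hydrogen, and the furan holds none of the labelled atoms.

The step drawn here, read from left to right, is a rearrangement of an isocyanide to a nitrile.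

Which bonds have to change? Two: C2-C8 forms and C2-N5 breaks. A triple bond between N5 and C8 is drawn on both sides.

That is all the structures give, and the real questions remain open. How many stages does the path have? How high is its top? Where does the transition state lie in the stretch in which the bonds change? And do C2-C8 and C2-N5 change together, or one after the other? Each of these needs a number, and each number needs its terms stated. What follows is electronic energy at B3LYP-D3(BJ)/def2-SVP in the gas phase wherever nothing else is named, with each barrier counted from the minimum at the reactant end of the path. Bond orders are Wiberg bond orders in the IAO basis and charges are IAO charges.

Now the path itself, taken from the reactant end. How many stages are there to follow? The path runs in one stage.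

The place to look is C2, with its two contacts to C8 and N5. What are their lengths and bond orders partway through the stretch? 50% into the stretch of the path in which the bonds change, the electronic energy at B3LYP-D3(BJ)/def2-SVP in the gas phase stands at 39.9 kcal/mol above the minimum at the reactant end of the path; C2-C8 is 1.72 Å long (bond order 0.52), C2-N5 is 1.63 Å long (0.64).

Is this point the top, or does the saddle lie further on? The transition state comes at 64% of the stretch of the path in which the bonds change, and judged by how far the bond changes have come, the transition state is late.

How high is that saddle? The calculation finds a 41.7 kcal/mol barrier in electronic energy above the minimum at the reactant end of the path at B3LYP-D3(BJ)/def2-SVP in the gas phase. Beside it stands a 37.1 kcal/mol barrier in electronic energy above the minimum at the reactant end of the path at ωB97M-V/def2-TZVP//B3LYP-D3(BJ)/def2-SVP in the gas phase.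

The question of sequence still needs its answer: does one bond wait for the other? C2-C8 reaches half of its change at 53% of the stretch of the path in which the bonds change, and C2-N5 reaches half of its change at 57% of that stretch.

Now the far side of the saddle. What remains of the contact between C2 and N5 there, and what has the contact between C2 and C8 become? 98% into the stretch of the path in which the bonds change, the electronic energy at B3LYP-D3(BJ)/def2-SVP in the gas phase stands at 21.7 kcal/mol above the minimum at the reactant end of the path; C2-C8 is 1.48 Å long (bond order 1.00), C2-N5 is 2.21 Å long (0.05).

At 98% of that stretch the path is not yet at its end: the energy there lies 41.2 kcal/mol above the minimum at the product end of the path. The calculation gives a -19.5 kcal/mol reaction energy in electronic energy between the minima at the two ends of the path at B3LYP-D3(BJ)/def2-SVP in the gas phase.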